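Student: I have the barrier of this step from two calculations. How far apart do the two lie, and what do I allow for on a next step of its kind?

Tutor: Begin with the groups at the reacting atoms, as drawn in `[CH3:4][OH:1].C[C:9](C)=[N:7]c1cccc(Cl)c1>>[CH2:4]=[O:1].C[CH:9](C)[NH:7]c1cccc(Cl)c1`. The step drawn here, read from left to right, is an uncatalysed transfer of two hydrogens from an alcohol to an imine.

The alcohol is methanol. Its carbon, C4, bears three hydrogens, H4 among them, and its oxygen, O1, bears H1. Methanol has one carbon, so the only other atoms on C4 and O1 are the two further hydrogens on C4.

The imine has a double bond between C9 and N7. C9 carries two methyl groups, and with the double bond to N7 that completes its four bonds, so C9 bears no hydrogen as drawn. N7 bears no hydrogen either: its remaining substituent is a chlorophenyl ring, joined through one ring carbon. The chlorine stands meta to that carbon, and none of the six ring carbons is a reacting atom.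

Now the bonds, taking one hydrogen at a time. H4 is the hydrogen on carbon: H4-C4 breaks and H4-C9 forms. H1 is the hydrogen on oxygen: O1-H1 breaks and H1-N7 forms. That makes two bonds that form and two that break. In the same step, C4-O1 rises to a double bond and C9-N7 drops to a single bond.

The products are formaldehyde, with its new carbon-oxygen double bond, and a secondary amine, in which C9 now bears a hydrogen as well as its two methyl groups and N7 now bears a hydrogen as well as its ring.

On geometries from B3LYP-D3(BJ)/def2-SVP throughout: electronic energies in the gas phase, with barriers from the separated molecules. The barrier of this step: 31.2 kcal/mol at M06-2X/def2-TZVP; 30.8 kcal/mol at ωB97M-V/def2-TZVP; the move, -0.4 kcal/mol. Among the 76 steps of its class computed alike the median move is -0.2 kcal/mol; between -0.6 kcal/mol and +0.1 kcal/mol lie eight of ten: this step lies inside that span. The class's median move, -0.2 kcal/mol, is small: what counts on a next step of this class computed alike is the allowance: the barrier at M06-2X/def2-TZVP with the median added came within 0.4 kcal/mol of the barrier at ωB97M-V/def2-TZVP in eight of ten or more of these steps. For this step too the sum came within the allowance: 31.0 kcal/mol, 0.2 kcal/mol from its barrier at ωB97M-V/def2-TZVP; with nothing added the two barriers lie 0.4 kcal/mol apart; this step is itself among the 76 steps counted.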